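Student: I have a nitrile sulfide and an alkyne with a bromine on it. How do they become one ring, and how high is the climb on the way?

Tutor: Let us take it slowly, starting at the reactant end of the path with the two partners as drawn: `COc1ccc([C:9]#[N+:8][S-:2])cc1.C[C:3]#[C:6]Br>>COc1ccc(-[c:9]2[n:8][s:2][c:3](C)[c:6]2Br)cc1`. The step drawn here, read from left to right, is a 1,3-dipolar cycloaddition of a nitrile sulfide to an alkyne.

Read the left side atom by atom. In `COc1ccc([C:9]#[N+:8][S-:2])cc1`, C9 carries a benzene ring that bears a methoxy group in the para position. C9 is joined by a triple bond to N8, which has a formal positive charge, and N8 is joined to S2, which has a formal negative charge. So C9 and S2 are the two ends of a chain of three atoms. In `C[C:3]#[C:6]Br`, the triple bond joins C3, which carries a methyl group, to C6, which carries the bromine.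

Now read the right side, `COc1ccc(-[c:9]2[n:8][s:2][c:3](C)[c:6]2Br)cc1`. It holds a five-membered ring of three carbons, one nitrogen and one sulfur. Two new bonds close that ring: C9-C6 forms, and S2-C3 forms. C9-N8 and C6-C3, drawn as triple bonds on the left, stand as ring bonds on the right. The bromine stays on C6, the methyl group on C3 and the benzene ring on C9. That much anyone can read from the drawing, and the path itself needs the calculation.

Let us fix the terms for what comes next. Unless something else is named, an energy here is an electronic energy at B3LYP-D3(BJ)/def2-SVP in the gas phase, and a barrier is counted from the complex of the two partners. Bond orders are Wiberg bond orders in the IAO basis and charges are IAO charges.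

Where does the transition state lie? The transition state lies at 23% of the stretch of the path in which the bonds change. Look at the atom pairs C9 and C6, and S2 and C3, at that place. 23% into the stretch of the path in which the bonds change, the electronic energy at B3LYP-D3(BJ)/def2-SVP in the gas phase stands at 17.3 kcal/mol above the complex of the two partners; C9-C6 is 2.38 Å long (bond order 0.20), S2-C3 is 2.70 Å long (0.23).

Is this transition state early or late? Judged by how far the bond changes have come, the transition state is early.

How high is the barrier? In the calculation, the climb comes out as a 17.3 kcal/mol barrier in electronic energy above the complex of the two partners at B3LYP-D3(BJ)/def2-SVP in the gas phase, beside a 19.4 kcal/mol barrier in electronic energy above the complex of the two partners at ωB97M-V/def2-TZVP//B3LYP-D3(BJ)/def2-SVP in the gas phase. The path runs in one stage.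

Now go on along the path and look again at C9-C6 and S2-C3. 99% into the stretch of the path in which the bonds change, the electronic energy at B3LYP-D3(BJ)/def2-SVP in the gas phase stands at 56.9 kcal/mol below the complex of the two partners; C9-C6 is 1.48 Å long (bond order 1.17), S2-C3 is 1.86 Å long (1.09). The point at 99% of that stretch is not the path's end: its energy stands 15.3 kcal/mol above the minimum at the product end of the path. The calculation gives a reaction energy in electronic energy between the minima at the two ends of the path at B3LYP-D3(BJ)/def2-SVP in the gas phase that comes to -72.2 kcal/mol. This step's reaction energy is better taken from ωB97M-V/def2-TZVP, which on the same geometries gives -81.2 kcal/mol.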